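What does this alkyne form with nitrous oxide, and which bonds change between the two sides?

Start with what is drawn at the reacting atoms in `[N-:5]=[N+:6]=[O:7].C[Si](C)(C)C[C:4]#[CH:1]>>C[Si](C)(C)C[c:4]1[o:7][n:6][n:5][cH:1]1`: C1 of the alkyne bears one hydrogen, and C4 bears a methylene group, whose carbon is joined to a silicon atom with three methyl groups on it. The step drawn here, read from left to right, is a 1,3-dipolar cycloaddition of nitrous oxide to an alkyne.

The first reactant, nitrous oxide, is a chain of three atoms, N5, N6 and O7, drawn with two double bonds, a negative charge on N5 and a positive charge on N6. The second reactant is a terminal alkyne, with C4 and C1 joined by a triple bond. The two ends of the chain are the atoms that meet the alkyne: O7 bonds to C4, and N5 bonds to C1. The product is one neutral molecule, drawn with no formal charges, and it holds a ring of five atoms: O7, N6, N5, C1 and C4. Two bonds are new on the product side, O7-C4 and N5-C1. O7-N6 drops to a single bond, and C4-C1 drops to a double bond.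

All energies are electronic energies in the gas phase; the two levels differ in how the energy is computed, not in the structures: the geometries are those of B3LYP-D3(BJ)/def2-SVP; reaction energies are differences between the separate, relaxed molecules of the two sides. This step's reaction energy is -46.8 kcal/mol at B3LYP-D3(BJ)/def2-SVP and -41.3 kcal/mol at B3LYP-D3(BJ)/def2-TZVP, a shift of +5.5 kcal/mol. Over 119 counted steps of this class, the median shift is +5.8 kcal/mol and eight of ten fall between +5.3 kcal/mol and +6.3 kcal/mol; among those counted, this step lies inside that span. As to a further step of the class, its reaction energy at B3LYP-D3(BJ)/def2-SVP plus 5.8 kcal/mol stands for the one at B3LYP-D3(BJ)/def2-TZVP; 0.5 kcal/mol is the margin, that span's farthest reach from its median; the margin is on the shift between the two levels alone, not on how accurate either level is. Worked on this step, -46.8 kcal/mol plus 5.8 kcal/mol makes -41.0 kcal/mol, where B3LYP-D3(BJ)/def2-TZVP gives -41.3 kcal/mol; the difference, 0.3 kcal/mol, is inside the margin; taken over unchanged, the value at B3LYP-D3(BJ)/def2-SVP would lie 5.5 kcal/mol from the one at B3LYP-D3(BJ)/def2-TZVP.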